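One bond has to be made in `CC(=O)c1ccc(-c2ccc[c:5]([N:6]=[N+:7]=[N-:8])[n:1]2)cc1>>CC(=O)c1ccc(-c2ccc[c:5]3[n:6][n:7][n:8][n:1]23)cc1`, and that is N1-N8. No bond has to break. C5-N6 goes up in order, N6-N7 and N7-N8 go down in order, and all stay as links. Now I read the left side. The azide chain N6, N7, N8 hangs on C5, and C5 is joined to the ring nitrogen N1. The chain end N8 has to reach back to N1. The right side carries a new five-membered ring, fused to the old six-membered ring. The ring bearing the acetyl group stands on the other carbon next to N1, and none of its bonds are on my list.

The step drawn here, read from left to right, is an azide-tetrazole ring closure.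

The saddle point and the minima on both sides were optimised at B3LYP-D3(BJ)/def2-SVP. Every other level here is a single point on those geometries. I have three questions. How high is the barrier? What sign does the reaction energy carry? How far do these numbers differ from level to level?

I start with the level of the geometries. Energies are given in electronic energy at B3LYP-D3(BJ)/def2-SVP in the gas phase, unless something else is named, and a barrier is counted from the reactant at its lowest located minimum. The calculation gives a barrier of 20.9 kcal/mol in electronic energy above the reactant at its lowest located minimum at B3LYP-D3(BJ)/def2-SVP in the gas phase. For the whole step I note a 3.4 kcal/mol reaction energy in electronic energy between the separate, relaxed molecules of the two sides at B3LYP-D3(BJ)/def2-SVP in the gas phase.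

Now the single points, one name at a time. To begin with, the saddle point stands at a barrier of 18.7 kcal/mol in electronic energy above the reactant at its lowest located minimum at B3LYP/6-31G(d)//B3LYP-D3(BJ)/def2-SVP in the gas phase. Set against B3LYP-D3(BJ)/def2-SVP, B3LYP/6-31G(d)//B3LYP-D3(BJ)/def2-SVP lowers the barrier, counted from the reactant at its lowest located minimum, by 2.2 kcal/mol, both in electronic energy in the gas phase. The two sides of the step come out with a 0.7 kcal/mol reaction energy in electronic energy between the separate, relaxed molecules of the two sides at B3LYP/6-31G(d)//B3LYP-D3(BJ)/def2-SVP in the gas phase.

I move on to a pair that shares one functional and differs in basis set. The first of the pair yields a barrier of 22.0 kcal/mol in electronic energy above the reactant at its lowest located minimum at M06-2X/6-311+G(d,p)//B3LYP-D3(BJ)/def2-SVP in the gas phase. Set against B3LYP-D3(BJ)/def2-SVP, M06-2X/6-311+G(d,p)//B3LYP-D3(BJ)/def2-SVP raises the barrier, counted from the reactant at its lowest located minimum, by 1.1 kcal/mol, both in electronic energy in the gas phase. Its figure for the step is a -1.0 kcal/mol reaction energy in electronic energy between the separate, relaxed molecules of the two sides at M06-2X/6-311+G(d,p)//B3LYP-D3(BJ)/def2-SVP in the gas phase.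

For the partner I write down a barrier of 23.3 kcal/mol in electronic energy above the reactant at its lowest located minimum at M06-2X/def2-TZVP//B3LYP-D3(BJ)/def2-SVP in the gas phase. Set against B3LYP-D3(BJ)/def2-SVP, M06-2X/def2-TZVP//B3LYP-D3(BJ)/def2-SVP raises the barrier, counted from the reactant at its lowest located minimum, by 2.4 kcal/mol, both in electronic energy in the gas phase. The step itself stands at a -0.3 kcal/mol reaction energy in electronic energy between the separate, relaxed molecules of the two sides at M06-2X/def2-TZVP//B3LYP-D3(BJ)/def2-SVP in the gas phase.

One name remains. For the step I write a -1.6 kcal/mol reaction energy in electronic energy between the separate, relaxed molecules of the two sides at ωB97X-D/6-311+G(d,p)//B3LYP-D3(BJ)/def2-SVP in the gas phase. The saddle point comes with a barrier of 20.8 kcal/mol in electronic energy above the reactant at its lowest located minimum at ωB97X-D/6-311+G(d,p)//B3LYP-D3(BJ)/def2-SVP in the gas phase. Set against B3LYP-D3(BJ)/def2-SVP, ωB97X-D/6-311+G(d,p)//B3LYP-D3(BJ)/def2-SVP moves the barrier, counted from the reactant at its lowest located minimum, by 0.1 kcal/mol, which counts as about the same, both in electronic energy in the gas phase.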